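The bonds to be made and broken are read from `C[C:1](C)=[CH:2][CH2:9][O:4][S@:8](=O)c1ccco1>>C[C:1](C)([CH:2]=[CH2:9])[S@@:8](=O)(c1ccco1)=[O:4]`: C1-S8 forms and C9-O4 breaks. The step drawn here, read from left to right, is a [2,3] rearrangement of an allyl sulfinate to an allyl sulfone. In the reactant, C1 carries two methyl groups and is joined by a double bond to C2, which bears one hydrogen and links to the methylene carbon C9. C9 is bound to O4, and a single bond joins O4 to S8. S8 has three neighbours as drawn: O4, a second oxygen held by a double bond, and a furan ring, attached through the ring carbon next to the ring oxygen. The product is a sulfone in which S8 has four neighbours: the furan carbon, two doubly bonded oxygens and C1. C1 there carries S8 beside its two methyl groups and C2. C2-C9 rises to a double bond, which makes C9 the methylene end of a vinyl group. C1-C2 drops to a single bond. O4-S8 rises to a double bond. At the saddle point the reacting atoms form a ring of five atoms. The zero of every barrier is the reactant at its lowest located minimum; no structure was relaxed in a solvent model: each such model acts on the gas-phase geometries as they are; the barriers told here are electronic energies, all at B3LYP-D3(BJ)/def2-SVP. This step has a barrier of 35.4 kcal/mol in the gas phase and one of 30.6 kcal/mol in a conductor-like polarizable continuum model of acetonitrile; that makes a shift of -4.8 kcal/mol. Looking at all 96 counted steps of this class, a median shift of -3.2 kcal/mol is found, and a span of -4.4 kcal/mol to -2.5 kcal/mol for eight of ten; this step is one of the counted; it lies below that span. When a further step of the class is taken up, the estimate of the barrier in the conductor-like model of acetonitrile is the value in the gas phase less 3.2 kcal/mol, plus or minus 1.2 kcal/mol, the span's greatest distance from the median; the margin takes up the spread of the shift: how near a continuum model comes to a real solvent is another matter. Taking this step as the case, 35.4 kcal/mol less 3.2 kcal/mol is 32.2 kcal/mol; in the conductor-like model of acetonitrile the calculation finds 30.6 kcal/mol, a distance of 1.6 kcal/mol, outside the margin; had nothing been taken off, 4.8 kcal/mol would lie between the two.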